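The question is this: what path does the step `CCC(C)(C)[C:3]#[CH:2].C[S:1][OH:4]>>CCC(C)(C)/[CH:3]=[CH:2]/[S@:1](C)=[O:4]` take, where does its transition state lie, and how high is its barrier?

C3 of the alkyne bears a quaternary carbon with two methyl groups and an ethyl group, while C2, the terminal alkyne carbon, bears only its hydrogen. In the other reactant, S1 bears a methyl group and O4, and O4 bears H4. C3 and C2 are joined by a triple bond on the left of the arrow and by a double bond on the right, while S1-O4 goes from a single bond to a double bond. On the right, the former H4 sits on C3 and S1 sits on C2, with its methyl group and O4 still attached. Two bonds form, C3-H4 and C2-S1, and one breaks, O4-H4. As drawn, from left to right, this step is a syn addition of a sulfenic acid to an alkyne over five centres, giving the vinyl sulfoxide.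

From these structures the forecaster reasoned that all three changes would run through one cyclic arrangement of S1, O4, H4, C3 and C2. A single transition state and a single stage should then result. The forecaster argued that O4-H4 would have to lengthen before C3-H4 was substantially made, so O4-H4 should change earlier along the path than C3-H4. It pictured H4 in flight at the transition state. The forecaster judged that the alkyne would give up one pi bond while a strong sulfur-carbon bond and a strong carbon-hydrogen bond formed, so the step should be clearly exothermic and the transition state central. The forecaster thought that a linear alkyne and a migrating hydrogen in one cycle would cost energy, and it guessed a figure for the barrier.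

Barriers are counted from the complex of the two partners; unless something else is named they are given in electronic energy, in the gas phase, at B3LYP-D3(BJ)/def2-SVP. By bond order is meant the Wiberg bond order in the IAO basis. The atoms to look at are H4 and S1. 25% into the stretch of the path in which the bonds change, the electronic energy at B3LYP-D3(BJ)/def2-SVP in the gas phase stands at 14.1 kcal/mol above the complex of the two partners; C3-H4 is 1.77 Å long (bond order 0.12), C2-S1 is 2.58 Å long (0.16), O4-H4 is 1.01 Å long (0.74).

Where does the transition state lie? The transition state lies at 46% of the stretch of the path in which the bonds change. On the position of this saddle point, the blind forecast that the transition state would be central holds: judged by how far the bond changes have come at the transition state, 41% on average (under 40% early, over 60% late), the transition state is central; the per cent of the stretch says where it lies on the way, which is another measure.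

How high is it? The calculation arrives at a barrier of 22.2 kcal/mol in electronic energy above the complex of the two partners at ωB97M-V/def2-TZVP//B3LYP-D3(BJ)/def2-SVP in the gas phase, and beside it stands a barrier of 19.0 kcal/mol in electronic energy above the complex of the two partners at B3LYP-D3(BJ)/def2-SVP in the gas phase. The blind forecast of 22.0 kcal/mol for the barrier in electronic energy above the complex of the two partners at B3LYP-D3(BJ)/def2-SVP in the gas phase came out 3.0 kcal/mol too high.

Do O4-H4 and C3-H4 change one after the other? The blind forecast that O4-H4 would change before C3-H4 along the path does not hold: along the path O4-H4 and C3-H4 change together. O4-H4 and C3-H4 are about equally far along at the transition state. O4-H4 reaches half of its change at 48% of the stretch of the path in which the bonds change, and C3-H4 reaches half of its change at 48% of that stretch. As for the shape of the path, the blind forecast that the path would run in one stage holds: the path runs in one stage.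

The bond to watch next is O4-H4. 73% into the stretch of the path in which the bonds change, the electronic energy at B3LYP-D3(BJ)/def2-SVP in the gas phase stands at 2.6 kcal/mol above the complex of the two partners; C3-H4 is 1.11 Å long (bond order 0.81), C2-S1 is 2.08 Å long (0.72), O4-H4 is 1.71 Å long (0.10). At 73% of that stretch the path is not yet at its end: the energy there lies 18.6 kcal/mol above the minimum at the product end of the path. The step has a reaction energy in electronic energy between the minima at the two ends of the path at B3LYP-D3(BJ)/def2-SVP in the gas phase that comes to -16.0 kcal/mol. The def2-SVP basis is too small for the bonds of oxidised sulfur. B3LYP-D3(BJ)/def2-SVP puts this step's reaction energy too high: on the same geometries ωB97M-V/def2-TZVP gives -23.8 kcal/mol.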